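`COC(=O)[C:8]1=[C:5](OC)[CH2:1][S:4](=O)(=O)[CH2:7]1>>COC(=O)[C:8]([C:5](OC)=[CH2:1])=[CH2:7].O=[S:4]=O`

`CCC[C:8]1=[C:5](OC)[CH2:1][S:4](=O)(=O)[CH2:7]1>>CCC[C:8]([C:5](OC)=[CH2:1])=[CH2:7].O=[S:4]=O`

Read from left to right, both reactions drawn here are of one class: each is a cheletropic loss of sulfur dioxide from a 3-sulfolene to a diene.

The single change between the two structures is the group on C8: the methoxycarbonyl member carries a methyl ester there, and the propyl member carries a straight three-carbon chain. Everything else is the same in both. Each reactant is a five-membered ring made of C1, S4, C7, C8 and C5. S4 is a sulfur with two doubly bonded oxygens, and it stands between the two methylene carbons C1 and C7. C5 and C8 are joined by the ring's double bond, and C5 also bears a methoxy group. In both reactions C1-S4 breaks and C7-S4 breaks, so the sulfur leaves the ring with its two oxygens. No bond forms between atoms that were apart. C1-C5 rises to a double bond, C8-C7 rises to a double bond, and C5-C8 drops to a single bond. The varied group sits on C8, an atom with no breaking bond of its own, next to C7, which is one end of C7-S4. Each reaction gives two products: sulfur dioxide and an open-chain diene with methylene ends at C1 and C7, the methoxy group on C5 and the varied group on C8.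

The barriers are given in electronic energy, in the gas phase; no lower barrier is named where the two lie within 1.0 kcal/mol; the geometries come from B3LYP-D3(BJ)/def2-SVP for both levels; the two barriers have the same kind of zero: the reactant at its lowest located minimum.

The methoxycarbonyl member's barrier stands at 20.0 kcal/mol and the propyl member's at 17.6 kcal/mol at B3LYP-D3(BJ)/def2-SVP; between the two lies a gap of 2.4 kcal/mol, the propyl member being the lower.

At ωB97M-V/def2-TZVP one finds a barrier of 33.6 kcal/mol for the methoxycarbonyl member and of 30.8 kcal/mol for the propyl member, a gap of 2.8 kcal/mol with the propyl member as the lower.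

With the change of level the methoxycarbonyl member's barrier moves by +13.6 kcal/mol and the propyl member's by +13.2 kcal/mol: the gap (the propyl member's barrier less the methoxycarbonyl member's) goes from -2.4 kcal/mol to -2.8 kcal/mol and so moves by 0.4 kcal/mol.

Over 397 counted pairs, made of 293 reactions of this class, a gap moves by 0.6 kcal/mol in the median where a barrier moves by 13.9 kcal/mol (sizes alone), and by 1.1 kcal/mol or less in eight pairs of ten; 225 of the pairs have a gap that is called at B3LYP-D3(BJ)/def2-SVP: at ωB97M-V/def2-TZVP the order is kept in 188 of these, turned round in none and too close to call in 37; the count takes in this pair too.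

With a further pair of the class in view, take the gap at B3LYP-D3(BJ)/def2-SVP as the estimate of the gap at ωB97M-V/def2-TZVP, usually to within 1.1 kcal/mol; a barrier by itself moves by 13.9 kcal/mol in the median, at least twice as far as a gap (0.6 kcal/mol); the 1.1 kcal/mol comes from the spread of the gaps' moves and says nothing of the error of either level.

For this pair the gap's move is 0.4 kcal/mol: within the 1.1 kcal/mol that covers eight cases of ten; the pair's order holds: the propyl member has the lower barrier at B3LYP-D3(BJ)/def2-SVP and at ωB97M-V/def2-TZVP.

How often such an estimate holds was counted on some computed cases of the class; for further cases it may hold less often.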